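Look at the two molecules as drawn and begin at the reacting atoms. In `C[CH:4](O)[OH:2]`, C4 carries a methyl group, a hydroxyl group, a second hydroxyl group whose oxygen is O2, and the hydrogen H4. In `C[NH:6]CN`, N6 carries a methyl group, an aminomethyl group and one hydrogen.

What has to change? Write the step out in full, `C[NH:6]CN.C[CH:4](O)[OH:2]>>C[N@@H+:6](CN)[C-:4](C)O.[OH2:2]`, and you can name the bonds: C4-N6 forms, O2-H4 forms, C4-H4 breaks and C4-O2 breaks. That makes two bonds forming and two breaking in the same step. Where does that leave the atoms? In `C[C-:4](O)[N@@H+:6](C)CN`, N6 has a formal positive charge, and C4 has a formal negative charge and keeps its methyl group and its other hydroxyl group. O2 leaves with H4 as water, `O`.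

The saddle point of this step was found at B3LYP-D3(BJ)/def2-SVP in the gas phase, and the minima on both sides were optimised at that level too. Every other level you meet here is a single point on those geometries. So you have three questions to put. How high does the saddle point stand above the separated molecules? How far does that number shift from one level to another? And what is the energy of the step as a whole?

What follows is electronic energy at B3LYP-D3(BJ)/def2-SVP in the gas phase wherever nothing else is named, with each barrier counted from the separated molecules.

Begin with the shifts. What does the dispersion term do at the geometry's own level? At B3LYP-D3(BJ)/def2-SVP, in electronic energy, the D3(BJ) dispersion term lowers the barrier, counted from the separated molecules, by 6.5 kcal/mol. Next, take a single point at M06-2X/def2-TZVP: what does that change do? In electronic energy in the gas phase, the change from B3LYP-D3(BJ)/def2-SVP to M06-2X/def2-TZVP//B3LYP-D3(BJ)/def2-SVP raises the barrier, counted from the separated molecules, by 7.8 kcal/mol. And what about ωB97M-V/def2-TZVP, on the same structures? In electronic energy in the gas phase, the change from B3LYP-D3(BJ)/def2-SVP to ωB97M-V/def2-TZVP//B3LYP-D3(BJ)/def2-SVP raises the barrier, counted from the separated molecules, by 5.2 kcal/mol.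

You still want the heights themselves: how high is the saddle point at each level? On the geometries optimised at B3LYP-D3(BJ)/def2-SVP, the saddle point's and those of the minima on both sides, the barrier in electronic energy above the separated molecules in the gas phase comes to 63.0 kcal/mol at B3LYP-D3(BJ)/def2-SVP, 69.5 kcal/mol at B3LYP/def2-SVP, 70.8 kcal/mol at M06-2X/def2-TZVP and 68.2 kcal/mol at ωB97M-V/def2-TZVP.

Now turn to the products. For `C[C-](O)[N@@H+](C)CN` and water, set against the two reactants, the calculation gives a 60.3 kcal/mol reaction energy in electronic energy between the separate, relaxed molecules of the two sides at B3LYP-D3(BJ)/def2-SVP in the gas phase. Next in the same order comes a 64.4 kcal/mol reaction energy in electronic energy between the separate, relaxed molecules of the two sides at B3LYP/def2-SVP//B3LYP-D3(BJ)/def2-SVP in the gas phase. Then you have a 56.4 kcal/mol reaction energy in electronic energy between the separate, relaxed molecules of the two sides at M06-2X/def2-TZVP//B3LYP-D3(BJ)/def2-SVP in the gas phase. The last of the four is a 55.8 kcal/mol reaction energy in electronic energy between the separate, relaxed molecules of the two sides at ωB97M-V/def2-TZVP//B3LYP-D3(BJ)/def2-SVP in the gas phase.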